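Which bonds have to be made and broken, and between which labelled atoms, in `N[N:2]([CH:5]=O)[C:7](=O)[OH:6]>>O=[CH:5][OH:6].N[N:2]=[C:7]=O`? The bonds that change in this step: a carbon-oxygen bond forms, a carbon-nitrogen bond breaks, a carbon-oxygen bond breaks and a carbon-nitrogen single bond becomes a double bond; the members of its class, steps that start from one molecule, drawn from two public data sets and recomputed here, share this pattern. The class takes in which changing bonds share an atom and leaves out all else in a structure; in size the members go up to 10 non-hydrogen atoms. The reactant `N[N:2]([CH:5]=O)[C:7](=O)[OH:6]` is one molecule with three groups on N2: an amino group, a formyl group through C5 and a carboxyl group through C7. C5 bears one hydrogen and a doubly bonded oxygen. C7 bears a doubly bonded oxygen and the hydroxyl oxygen O6, which carries one hydrogen. The bond to be made is C5-O6, between the hydroxyl oxygen of the carboxyl group and the formyl carbon. The bonds to be broken are C7-O6, in the carboxyl group, and N2-C5, which holds the formyl group on N2. N2-C7 rises to a double bond. At the saddle point N2, C5, O6 and C7 form a ring of four atoms. The new bond C5-O6 gives formic acid, `O=[CH:5][OH:6]`, in which C5 bears O6 in place of N2. The other product, `N[N:2]=[C:7]=O`, is an isocyanate: C7 now bears two double bonds, one to N2 and one to its oxygen. The two barriers told here count from the minimum at the reactant end of the path; in this class one molecule passes through the saddle point; all at B3LYP-D3(BJ)/def2-SVP in the gas phase, the geometries and harmonic frequencies too. At absolute zero the vibrations still hold energy, the zero-point energy; its change up to the saddle point corrects the electronic barrier. The electronic barrier of this step, 64.1 kcal/mol, becomes 61.7 kcal/mol with zero-point energy: the correction amounts to -2.4 kcal/mol. Over 134 counted steps of the class: a median correction of -3.2 kcal/mol, -4.0 kcal/mol to -2.3 kcal/mol for four in five; this step's correction lies inside that range. Taking 3.2 kcal/mol off the electronic barrier of each of these steps gave the one with zero-point energy to within 0.9 kcal/mol in at least four cases in five: the margin to keep. What the median correction gives here, 60.9 kcal/mol, misses the computed 61.7 kcal/mol by 0.8 kcal/mol: inside the margin.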